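How close do the reacting atoms stand at the transition state of this step, and how high is its barrier? The reaction as drawn is `c12c(cc(cc1)[C:9]#[CH:5])sc(c2)C(=O)NCCCCN1CCN(CC1)c1cccc(Cl)c1Cl.c1c(F)ccc(C[N:6]=[N+:4]=[N-:8])c1>>c1(c(cccc1Cl)N1CCN(CCCCNC(c2cc3ccc(cc3s2)-[c:9]2[cH:5][n:6](Cc3ccc(cc3)F)[n:4][n:8]2)=O)CC1)Cl`. The reaction is a cycloaddition of an azide to a terminal alkyne that gives the 1,4-triazole. In the substrate, C5 bears a hydrogen and C9 bears the fused ring system, on its six-membered ring; the amide chain with the piperazine and the dichlorophenyl group stands on the sulfur-containing ring. In the fluorobenzyl azide, N6 carries the benzylic methylene, N4 is the central nitrogen and N8 is the terminal one. C5-N6 and C9-N8 are the new bonds. The product holds a new five-membered ring. C5-C9 is drawn as a triple bond in the substrate, and N6-N4 and N4-N8 as double bonds in the azide; in the product these are ring bonds. The neural network potential OrbMol v2 yielded both energies and geometries. The potential approximates ωB97M-V with def2-TZVPD. A small network taught on related steps at the potential's target DFT level corrected geometries and energies alike.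

Which of the new bonds is the shorter at the transition state? C5-N6 in the transition structure, 2.10 Å, is shorter than C9-N8, 2.20 Å. Set beside these stand C5-N6 measuring 1.35 Å at the product end of the path and C9-N8 measuring 1.36 Å at the product end. In what comes next, bond orders (Wiberg) and charges were computed with GFN2-xTB. What bond orders do the new bonds have at the transition state? The calculation assigns a bond order of 0.27 for C5-N6 at the saddle point and a bond order of 0.25 for C9-N8. And the bonds drawn as multiple bonds in the reactants? The alkyne unit has a bond order of 2.52 for C5-C9 in the transition structure. The azide unit has a bond order of 1.46 for N6-N4 and a bond order of 2.09 for N4-N8.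

How high, then, is the barrier, and where does the energy of the product side lie? For the energies, barriers count from the separate molecules, as gas-phase electronic energy. The calculation yields a barrier of 19.2 kcal/mol. On the product side stands a -75.6 kcal/mol reaction energy between the separate, relaxed molecules of both sides. A single starting conformer stands behind the barrier.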